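What is the barrier of the step `F[C:4]F.CC[C:7](C=O)=[CH2:5]>>CC[C@@:7]1(C=O)[C:4](F)(F)[CH2:5]1`, and what does the word barrier mean for its saddle point?

Two bonds have to be made, C4-C5 and C4-C7, and C5-C7 drops to a single bond. The step drawn here, read from left to right, is an addition of a singlet carbene to an alkene (cyclopropanation). C4 is the carbene carbon of `F[C]F` and bears both fluorines. C5 is the methylene end of the double bond in `[CH2:5]=[C:7](C=O)CC`, and C7, its other end, bears the ethyl group and the formyl group. C7 keeps both groups in the product. That product, `CC[C@]1(C=O)CC1(F)F`, holds a three-membered ring.

One saddle point connects these structures. How high does it stand? Which kind of energy is meant by that height, and from which starting point is it counted?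

For the answer, energies are given in electronic energy at ωB97M-V/def2-TZVP//B3LYP-D3(BJ)/def2-SVP in the gas phase and a barrier is counted from the separated molecules, unless something else is named. The calculation gives an 8.2 kcal/mol barrier in electronic energy above the separated molecules at ωB97M-V/def2-TZVP//B3LYP-D3(BJ)/def2-SVP in the gas phase. With zero-point energy included, the step has a 9.5 kcal/mol barrier in electronic energy with zero-point energy above the separated molecules at ωB97M-V/def2-TZVP//B3LYP-D3(BJ)/def2-SVP in the gas phase. Enthalpy brings a 9.0 kcal/mol barrier in enthalpy above the separated molecules at ωB97M-V/def2-TZVP//B3LYP-D3(BJ)/def2-SVP in the gas phase. Passing to free energy, the step shows a 20.9 kcal/mol barrier in free energy (harmonic, 1 atm) above the separated molecules at ωB97M-V/def2-TZVP//B3LYP-D3(BJ)/def2-SVP in the gas phase. With the low modes treated after Grimme, the figure is a 21.4 kcal/mol barrier in free energy (low modes after Grimme, 1 atm) above the separated molecules at ωB97M-V/def2-TZVP//B3LYP-D3(BJ)/def2-SVP in the gas phase.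

The standard state of a free energy is the reference concentration of each dissolved species at which that free energy is quoted. On this footing the harmonic treatment has a 19.0 kcal/mol barrier in free energy (harmonic, 1 M) above the separated molecules at ωB97M-V/def2-TZVP//B3LYP-D3(BJ)/def2-SVP in the gas phase. The Grimme treatment has a 19.5 kcal/mol barrier in free energy (low modes after Grimme, 1 M) above the separated molecules at ωB97M-V/def2-TZVP//B3LYP-D3(BJ)/def2-SVP in the gas phase.

These figures start from the separated molecules. The reactant end of the path is a minimum of its own, the complex of the two partners, and it offers a second zero. The same saddle point then has a 10.5 kcal/mol barrier in electronic energy above the complex of the two partners at ωB97M-V/def2-TZVP//B3LYP-D3(BJ)/def2-SVP in the gas phase. For free energy the calculation has a 14.6 kcal/mol barrier in free energy (harmonic, 1 atm) above the complex of the two partners at ωB97M-V/def2-TZVP//B3LYP-D3(BJ)/def2-SVP in the gas phase. Grimme's treatment of the low modes brings a 13.1 kcal/mol barrier in free energy (low modes after Grimme, 1 atm) above the complex of the two partners at ωB97M-V/def2-TZVP//B3LYP-D3(BJ)/def2-SVP in the gas phase.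

How far apart do the two zeros lie? Counted from the complex of the two partners the barrier in electronic energy at B3LYP-D3(BJ)/def2-SVP in the gas phase is 4.4 kcal/mol higher than counted from the separated molecules. The depth of the complex is no sharp number here: in a double-zeta basis close partners borrow each other's basis functions, and that lowers both the complex and the transition state by a few kcal/mol against the separated molecules.

Where does the step lead? The step has a reaction energy of -47.2 kcal/mol in electronic energy between the minima at the two ends of the path at B3LYP-D3(BJ)/def2-SVP in the gas phase. The path has a reaction energy of -44.0 kcal/mol in electronic energy between the minima at the two ends of the path at ωB97M-V/def2-TZVP//B3LYP-D3(BJ)/def2-SVP in the gas phase.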